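Two bonds have to be made in the step `C/[N+:8]([CH2-:5])=[CH:2]/c1ccc([N+](=O)[O-])cc1.Br[C:9]#[CH:4]>>C[N:8]1[CH2:5][CH:4]=[C:9](Br)[C@@H:2]1c1ccc([N+](=O)[O-])cc1`: C2-C9 and C5-C4. None has to be broken outright as drawn. C9-C4 is drawn triple on the left and double on the right, and N8 is drawn doubly bound to C2 on the left and singly bound to it on the right.

As drawn, from left to right, this step is a 1,3-dipolar cycloaddition of an azomethine ylide to an alkyne.

The left-hand molecule carries a formal positive charge on N8 and a formal negative charge on the methylene carbon C5. N8 also bears a methyl group, and C2 bears a hydrogen and the aryl ring with its nitro group. C5 and C2 are the two ends of the chain C5, N8, C2, and they are the atoms that take on the new bonds. In the alkyne, C9 carries the bromine and C4 carries a hydrogen. The new bonds link C2 to the bromine-bearing C9 and C5 to the hydrogen-bearing C4. The product is a ring of five atoms with one nitrogen and one carbon-carbon double bond in it. The bromine stays on C9 there, and C2, now a stereocentre, keeps its aryl ring. The ring that carries the nitro group is drawn unchanged on both sides.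

The drawing gives the connectivity and stops there; the rest has to come from the calculation. Throughout, the level is B3LYP-D3(BJ)/def2-SVP in the gas phase, the energies are given in electronic energy and a barrier is counted from the complex of the two partners, unless something else is named. By bond order is meant the Wiberg bond order in the IAO basis, by charge the IAO charge.

Where on the path does the transition state lie? The transition state is reached at 23% of the stretch of the path in which the bonds change. The atom pairs to look at are C2 with C9 and C5 with C4: 23% into the stretch of the path in which the bonds change, the electronic energy at B3LYP-D3(BJ)/def2-SVP in the gas phase stands at 4.9 kcal/mol above the complex of the two partners; C2-C9 is 2.59 Å long (bond order 0.16), C5-C4 is 2.44 Å long (0.22).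

How high is the barrier? The calculation gives a 4.9 kcal/mol barrier at B3LYP-D3(BJ)/def2-SVP in the gas phase, in electronic energy, above the complex of the two partners. Right beside it stands a 5.8 kcal/mol barrier at ωB97M-V/def2-TZVP//B3LYP-D3(BJ)/def2-SVP in the gas phase, in electronic energy, above the complex of the two partners.

How far have the two forming bonds come at the transition state, judged over both? Early or late is judged here by the bond orders: on average the two forming bonds have come 18% of their way at the transition state (early under 40%, late over 60%), which makes it early; the place on the way, in per cent of the stretch, is a second measure. The path runs in one stage.

Next come C2-C9 and C5-C4 again, the two new bonds of the ring: 98% into the stretch of the path in which the bonds change, the electronic energy at B3LYP-D3(BJ)/def2-SVP in the gas phase stands at 63.8 kcal/mol below the complex of the two partners; C2-C9 is 1.64 Å long (bond order 0.91), C5-C4 is 1.56 Å long (0.97).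

The path goes on beyond the point at 98% of that stretch: the energy there is still 15.6 kcal/mol above the minimum at the product end of the path. The step carries a -79.4 kcal/mol reaction energy at B3LYP-D3(BJ)/def2-SVP in the gas phase, in electronic energy, between the minima at the two ends of the path.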